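Good, let's begin at the reactant end of the path, with two separate partners on your page. On one side you have `[F:9][C:3][F:5]`: a single carbon, C3, bonded to two fluorine atoms, F9 and F5, and to nothing else. On the other side you have `[CH:4]#[C:1]C(C)(C)c1ccc(F)cc1`. Find its triple bond, C4-C1. C4 carries one hydrogen; C1 carries a carbon that holds two methyl groups and a fluorophenyl ring. Now read the whole change as drawn: `[F:9][C:3][F:5].CC(C)(c1ccc(F)cc1)[C:1]#[CH:4]>>CC(C)(c1ccc(F)cc1)[C:1]1=[CH:4][C@:3]1([F:9])[F:5]`. What kind of step is this? The step drawn here, read from left to right, is an addition of a singlet carbene to an alkyne (a cyclopropene forms).

Compare the two sides, atom by atom. C3 keeps F9 and F5 and gains two carbon neighbours, C4 and C1. So two bonds form, C3-C4 and C3-C1. Notice that both new bonds end on C3, and that C4 and C1 are the two ends of the old triple bond. C4-C1, drawn triple on the left, is drawn double on the right. The molecule on the right holds a three-membered ring. The carbon with the two methyl groups and the fluorophenyl ring stays on C1, and the hydrogen stays on C4. Nothing in the drawing tells you how high the path climbs or where along it the saddle point stands; for that you need the calculation.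

You need two conventions for the walk. Barriers are counted from the complex of the two partners; unless something else is named they are given in electronic energy, in the gas phase, at B3LYP-D3(BJ)/def2-SVP. Also, bond orders are Wiberg bond orders in the IAO basis.

Take your eyes to C3 and its distance to each of C4 and C1. 26% into the stretch of the path in which the bonds change, the electronic energy at B3LYP-D3(BJ)/def2-SVP in the gas phase stands at 7.6 kcal/mol above the complex of the two partners; C3-C4 is 2.66 Å long (bond order 0.16), C3-C1 is 2.27 Å long (0.17).

Where does the transition state lie? The transition state lies at 43% of the stretch of the path in which the bonds change. And how high is it? You get a barrier in electronic energy above the complex of the two partners at B3LYP-D3(BJ)/def2-SVP in the gas phase that comes to 9.8 kcal/mol. Beside it stands a barrier in electronic energy above the complex of the two partners at ωB97M-V/def2-TZVP//B3LYP-D3(BJ)/def2-SVP in the gas phase that comes to 14.6 kcal/mol. How far have the two forming bonds come there? The two forming bonds have made 36% of their change in bond order at the transition state, on average: by that measure (under 40% early, over 60% late) it is early; where it lies on the way, in per cent of the stretch, is another measure. Along the path the bonds change in one stage.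

Now move on along the path and return to C3, C4 and C1. 51% into the stretch of the path in which the bonds change, the electronic energy at B3LYP-D3(BJ)/def2-SVP in the gas phase stands at 8.7 kcal/mol above the complex of the two partners; C3-C4 is 2.41 Å long (bond order 0.47), C3-C1 is 1.82 Å long (0.57). The point at 51% of that stretch is not the path's end: its energy stands 62.4 kcal/mol above the minimum at the product end of the path. The calculation gives a reaction energy in electronic energy between the minima at the two ends of the path at B3LYP-D3(BJ)/def2-SVP in the gas phase that comes to -53.7 kcal/mol.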